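The reaction as drawn is `CC(=O)[N-:1][N+:3](C)=[CH2:8].CCO[C:6]#[CH:2]>>CCO[C:6]1=[CH:2][N:1](C(C)=O)[N:3](C)[CH2:8]1`.

As drawn, from left to right, this step is a 1,3-dipolar cycloaddition of an azomethine imine to an alkyne.

What sits on the reacting atoms of the azomethine imine, `[CH2:8]=[N+:3](C)[N-:1]C(C)=O`? Its reacting atoms form a chain: N1, N3, C8. N1 carries the formal negative charge and an acetyl group, bonded through the carbonyl carbon. N3 carries the formal positive charge and a methyl group; it has a single bond to N1 and a double bond to C8. C8 is a methylene end and carries two hydrogens.

What sits on the reacting atoms of the alkyne, `[CH:2]#[C:6]OCC`? C6 and C2 are the two carbons of the triple bond. C6 carries an ethoxy group, bonded through its oxygen. C2 is the terminal carbon and carries one hydrogen. This molecule has no formal charges.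

Which atoms become bonded? The labels pair the ends of the chain with the ends of the triple bond. Two bonds form: C8-C6 joins the methylene end to the carbon with the ethoxy group, and N1-C2 joins the nitrogen with the acetyl group to the carbon with the hydrogen.

Which of the existing bonds change? C8-N3 drops to a single bond. C6-C2 drops from a triple bond to a double bond. The bond between the two nitrogens is single on both sides of the equation, and no bond breaks as drawn.

What is new in the product, `CCO[C:6]1=[CH:2][N:1](C(C)=O)[N:3](C)[CH2:8]1`? It has a five-membered ring of C6, C2, N1, N3 and C8, with one double bond, between C6 and C2. The formal charges are gone. N1 now bears the acetyl group and two ring bonds, N3 the methyl group and two ring bonds, and C8 its two hydrogens between N3 and C6.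

In this class two molecules meet at the saddle point; level, geometries and harmonic frequencies: B3LYP-D3(BJ)/def2-SVP; ideal gases, 298.15 K, 1 atm each; barriers count from the separated molecules. A Gibbs free energy of activation adds to the electronic barrier the changes in zero-point energy, thermal enthalpy and, times minus the temperature, entropy. In electronic energy 8.4 kcal/mol, in free energy 21.7 kcal/mol: this reaction's correction comes to +13.3 kcal/mol. The entropy term alone comes to +12.9 kcal/mol: at the saddle point two molecules move as one unit, and free motion has turned into vibration. 54 reactions counted for the class: a median correction of +13.2 kcal/mol, four in five between +11.7 kcal/mol and +15.0 kcal/mol; here it lies inside that range. Among these reactions a correction of +13.2 kcal/mol brought the electronic barrier to the one in free energy, within a margin of 1.8 kcal/mol, in at least four cases in five. Here: 21.6 kcal/mol by the sum, 21.7 kcal/mol by the calculation: 0.1 kcal/mol apart, inside the margin.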